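Two bonds are at stake in `COC(OC)[CH2:7][C:2]Cl>>COC(OC)/[CH:7]=[CH:2]/Cl`: H7-C2 forms and H7-C7 breaks. The step drawn here, read from left to right, is a 1,2-shift of hydrogen in a singlet carbene.

What surrounds the reacting atoms? C2 bears the chlorine and is bonded to C7. C7 bears H7, a second hydrogen and the carbon with the two methoxy groups. C7-C2 is drawn single on the left and rises to a double bond on the right. H7 therefore travels between two neighbouring carbons, and everything open concerns that passage.

Where does H7 stand at the saddle point: nearer one carbon, or midway between them? The bond that breaks starts from an H7-C7 distance of 1.11 Å at the reactant end of the path, and the bond that forms ends at an H7-C2 distance of 1.09 Å at the product end of the path. The optimised saddle structure has lengths of 1.33 Å for H7-C2 and 1.30 Å for H7-C7 at the transition state.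

The next questions concern bonds and atoms, and by bond order is meant the Wiberg bond order in the IAO basis, by charge the IAO charge, at B3LYP-D3(BJ)/def2-SVP. How far has each bond changed at the saddle point? The two bonds to the travelling hydrogen show an H7-C2 bond order of 0.44 at the transition state and an H7-C7 bond order of 0.46. The link between the two carbons shows a C7-C2 bond order of 1.48. H7-C2 has covered 45% of the way to its product bond order, and H7-C7 has covered 48% of the way to its product bond order. At the transition state, H7-C7 and H7-C2 are about equally far along.

Where between reactant and product does this structure lie? This is a central transition state, and along the path the bonds change in one stage.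

What happens to the charge on the three atoms during the passage? The travelling hydrogen has a charge of 0.19 e on H7 at the reactant end of the path and a charge of 0.26 e on H7 at the transition state. The carbon it departs from has a charge of -0.28 e on C7 at the reactant end of the path and a charge of -0.15 e on C7 at the transition state. The carbon that receives it has a charge of -0.15 e on C2 at the reactant end of the path and a charge of -0.26 e on C2 at the transition state.

How high is the climb to this saddle point, and where does the step end? For the energies, barriers are counted from the reactant at its lowest located minimum; unless something else is named they are given in electronic energy, in the gas phase, at ωB97M-V/def2-TZVP//B3LYP-D3(BJ)/def2-SVP. The climb comes out as a barrier of 11.7 kcal/mol in electronic energy above the reactant at its lowest located minimum at ωB97M-V/def2-TZVP//B3LYP-D3(BJ)/def2-SVP in the gas phase. The step ends with a -59.6 kcal/mol reaction energy in electronic energy between the separate, relaxed molecules of the two sides at ωB97M-V/def2-TZVP//B3LYP-D3(BJ)/def2-SVP in the gas phase.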